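`Cl[C:8]([CH:5]=[CH2:6])=[CH2:7].O=C1OC(=O)[CH:4]=[CH:1]1`

Notes to self on the ring first: at the saddle point the reacting atoms C1, C4, C7, C8, C5 and C6 form a ring of six, and the calculation has it in the exo shape. The whole step is `Cl[C:8]([CH:5]=[CH2:6])=[CH2:7].O=C1OC(=O)[CH:4]=[CH:1]1>>O=C1OC(=O)[C@H:4]2[CH2:7][C:8](Cl)=[CH:5][CH2:6][C@@H:1]12`. The diene is `Cl[C:8]([CH:5]=[CH2:6])=[CH2:7]`, with the chlorine on C8; its partner is `O=C1OC(=O)[CH:4]=[CH:1]1`, a five-membered anhydride ring whose only carbon-carbon double bond is C1-C4.

Reading the drawn structures: C6-C1 forms and C7-C4 forms, two new bonds in the same step. C6-C5 drops to a single bond, C8-C7 drops to a single bond, and C1-C4 drops to a single bond. C5-C8 rises to a double bond. The product `O=C1OC(=O)[C@H:4]2[CH2:7][C:8](Cl)=[CH:5][CH2:6][C@@H:1]12` then carries a new six-membered carbon ring joined to the anhydride ring along C1-C4, and the chlorine stays on C8.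

The saddle point and the minima on both sides were optimised at B3LYP-D3(BJ)/def2-SVP; every other level below is a single point on those geometries. Convention before any energy: unless something else is named, an energy here is an electronic energy at B3LYP-D3(BJ)/def2-SVP in the gas phase, and a barrier is counted from the separated molecules.

How high is the barrier at the geometry's own level, and how does the number differ when the level is changed? What comes out of the optimisation level is a barrier in electronic energy above the separated molecules at B3LYP-D3(BJ)/def2-SVP in the gas phase that comes to 8.8 kcal/mol. The reaction energy there is a -46.2 kcal/mol reaction energy in electronic energy between the separate, relaxed molecules of the two sides at B3LYP-D3(BJ)/def2-SVP in the gas phase.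

What does B3LYP/def2-SVP give on the same geometries? The calculation finds a barrier in electronic energy above the separated molecules at B3LYP/def2-SVP//B3LYP-D3(BJ)/def2-SVP in the gas phase that comes to 18.3 kcal/mol. As a shift, going from B3LYP-D3(BJ)/def2-SVP to B3LYP/def2-SVP//B3LYP-D3(BJ)/def2-SVP, in electronic energy in the gas phase, raises the barrier, counted from the separated molecules, by 9.5 kcal/mol.

Next comes B3LYP-D3(BJ)/6-31G(d). Here I note a barrier in electronic energy above the separated molecules at B3LYP-D3(BJ)/6-31G(d)//B3LYP-D3(BJ)/def2-SVP in the gas phase that comes to 7.9 kcal/mol. For the margin, going from B3LYP-D3(BJ)/def2-SVP to B3LYP-D3(BJ)/6-31G(d)//B3LYP-D3(BJ)/def2-SVP, in electronic energy in the gas phase, moves the barrier, counted from the separated molecules, by 0.9 kcal/mol, which counts as about the same.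

Now the remaining names, one after another. To start with, going from B3LYP-D3(BJ)/def2-SVP to PBE0-D3(BJ)/def2-TZVP//B3LYP-D3(BJ)/def2-SVP, in electronic energy in the gas phase, moves the barrier, counted from the separated molecules, by 0.5 kcal/mol, which counts as about the same. The next level yields a barrier in electronic energy above the separated molecules at M06-2X/6-311+G(d,p)//B3LYP-D3(BJ)/def2-SVP in the gas phase that comes to 12.5 kcal/mol. Against the home value, going from B3LYP-D3(BJ)/def2-SVP to M06-2X/6-311+G(d,p)//B3LYP-D3(BJ)/def2-SVP, in electronic energy in the gas phase, raises the barrier, counted from the separated molecules, by 3.7 kcal/mol. And for the final entry, going from B3LYP-D3(BJ)/def2-SVP to ωB97X-D/6-311+G(d,p)//B3LYP-D3(BJ)/def2-SVP, in electronic energy in the gas phase, raises the barrier, counted from the separated molecules, by 5.4 kcal/mol.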